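The bonds to make and break are read off the drawing: `CS(=O)(=O)/[CH:6]=[CH:8]/COC/[CH:9]=[CH:5]/[CH:2]=[CH2:1]>>CS(=O)(=O)[C@H:6]1[CH2:1][CH:2]=[CH:5][C@@H:9]2COC[C@@H:8]21`. The step drawn here, read from left to right, is an intramolecular Diels-Alder reaction.

Two new bonds are needed, C1-C6 and C9-C8, and no pair of bonded atoms comes apart. C1-C2, C5-C9 and C6-C8 each drop to a single bond, and C2-C5 rises to a double bond. The reactant is one open chain. At one end stands the diene C1-C2-C5-C9, with C1 a terminal methylene and C9 carrying one hydrogen and the link to the other reacting unit. At the other end stands the alkene C6-C8, each carbon with one hydrogen, a methylsulfonyl group on C6 and the link on C8. That link runs from C9 to C8 through a methylene, an ether oxygen and a second methylene, and both C5-C9 and C6-C8 are drawn trans. The product has two rings: a six-membered carbon ring of C1, C2, C5, C9, C8 and C6, fused along C9-C8 to a five-membered ring of C9, a methylene, the oxygen, a methylene and C8. The methylsulfonyl group stands on C6, between C1 and C8, and C6, C8 and C9 are drawn as stereocentres.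

The two levels differ in how the energy is computed, not in the structures: the geometries are those of B3LYP-D3(BJ)/def2-SVP; reaction energies are differences between the reactant and the product, each at its lowest located minimum; electronic energies in the gas phase are used throughout. At B3LYP-D3(BJ)/def2-SVP this step's reaction energy is -40.1 kcal/mol; at B3LYP-D3(BJ)/def2-TZVP it is -31.2 kcal/mol: a shift of +8.9 kcal/mol. Over 360 counted steps of this class, the shift has a median of +6.1 kcal/mol, eight of ten from +5.0 kcal/mol to +7.9 kcal/mol; this step, one of those counted, lies over that span. On a further step of the class, its reaction energy at B3LYP-D3(BJ)/def2-SVP plus 6.1 kcal/mol stands for the one at B3LYP-D3(BJ)/def2-TZVP; 1.8 kcal/mol is the margin (how far that span reaches from its median); the margin is on the shift between the two levels alone, not on how accurate either level is. Worked on this step, -40.1 kcal/mol plus 6.1 kcal/mol makes -34.0 kcal/mol, against -31.2 kcal/mol at B3LYP-D3(BJ)/def2-TZVP, a gap of 2.8 kcal/mol, outside the margin. For steps of this kind the more reliable ωB97M-V/def2-TZVP puts the reaction energy about 10 kcal/mol lower than B3LYP-D3(BJ)/def2-TZVP does, which would make it about -41 kcal/mol for this step.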